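`C=C[C:5]#[N+:6][O-:7].COC[C:4]#[N:8]`

The ring of atoms in which the bonds change has five members at the saddle point, C5, N6, O7, C4 and N8, and the reaction that holds it is drawn as `C=C[C:5]#[N+:6][O-:7].COC[C:4]#[N:8]>>C=C[c:5]1[n:6][o:7][c:4](COC)[n:8]1`. The step drawn here, read from left to right, is a 1,3-dipolar cycloaddition of a nitrile oxide to a nitrile.

The nitrile oxide contributes a chain of three atoms that runs from C5 through N6 to O7. As drawn, C5 is joined to N6 by a triple bond, N6 carries a formal positive charge, O7 carries a formal negative charge, and N6-O7 is a single bond. Beyond the chain, C5 bears a vinyl group. The second molecule is methoxyacetonitrile, whose cyano group contributes C4 and N8, joined by a triple bond. C4 bears a methylene group, and this methylene group carries a methoxy group. The vinyl carbons and the methoxy oxygen have no labels, and none of their bonds stands among the bonds that change.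

Two bonds form, and each joins one end of the chain to one atom of the cyano group. C5-N8 forms between the carbon end of the nitrile oxide and the nitrogen of the nitrile. O7-C4 forms between the oxygen end of the nitrile oxide and the carbon of the nitrile. C5-N6 and N8-C4, triple bonds in the reactants, are ring bonds in the product. That product holds a new five-membered oxadiazole ring, with the vinyl group on C5, the methoxymethyl group on C4, and no formal charge on N6 or O7.

Both barriers count from the separated molecules, at B3LYP-D3(BJ)/def2-SVP in the gas phase, with geometries and harmonic frequencies of that level; in this class two molecules meet at the saddle point. Added here is the change in zero-point energy, the energy that a molecule's vibrations keep even at absolute zero. A correction of +0.8 kcal/mol leads from 7.3 kcal/mol in electronic energy to 8.1 kcal/mol with zero-point energy. In the 56 reactions counted for this class the median correction is +0.7 kcal/mol, four in five from +0.4 kcal/mol to +1.2 kcal/mol. A margin of 0.5 kcal/mol around the electronic barrier plus 0.7 kcal/mol took in at least four in five of these reactions: keep it for a further reaction. This reaction's own sum, 8.0 kcal/mol, misses the computed 8.1 kcal/mol by 0.1 kcal/mol: inside the margin.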